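Question: which bonds change in the step `C[N+:8](=[CH2:2])[CH-:1]/[C:9](C)=[C:5](/C1OCCO1)[CH3:7]>>C[N:8]([CH3:2])/[CH:1]=[C:9](/C)[C:5](C1OCCO1)=[CH2:7]`, how far has each come at the transition state, and how high is its barrier?

On the left, C7 is a methyl carbon on C5, and C5 also bears an oxygen-containing ring. That ring has five atoms, two of them oxygen. C5 is double-bonded to C9, which carries a methyl group and is joined to C1. C1 bears the formal negative charge and is bonded to N8. N8 bears the formal positive charge, a methyl group and a double bond to C2, the methylene end. The step drawn here, read from left to right, is a [1,6] shift of hydrogen from a methyl group, cis to the dipole on the far carbon of the vinyl group, to the methylene end of a vinyl azomethine ylide, giving an N-methyl-1-aminodiene.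

H7 has to leave C7 for C2: H7-C7 breaks and H7-C2 forms. In the drawing, C7-C5 rises to a double bond, C9-C1 rises to a double bond, C5-C9 drops to a single bond and N8-C2 drops to a single bond.

What lengths do the two bonds to H7 take on the way? The migrating hydrogen starts with H7-C7 measuring 1.12 Å at the reactant end of the path, and the step ends with H7-C2 measuring 1.11 Å at the product end of the path. Between these two points, the optimised saddle point has 1.53 Å for H7-C2 and 1.27 Å for H7-C7 at the transition state.

How far has each bond come there? By bond order is meant the Wiberg bond order in the IAO basis, by charge the IAO charge, at B3LYP-D3(BJ)/def2-SVP. The calculation finds a bond order of 0.34 for H7-C2 at the transition state and a bond order of 0.60 for H7-C7. H7-C2 has made 31% of its change in bond order, and H7-C7 has made 33% of its change in bond order. Which of the two has come further? H7-C7 and H7-C2 are about equally far along at the transition state, with a synchronicity of 0.98 at the transition state.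

What of the carbon skeleton at this point? On the side of C5, the structure has a bond order of 1.26 for C7-C5 at the transition state and a bond order of 1.40 for C5-C9. Towards the nitrogen, it has a bond order of 1.40 for C9-C1 and a bond order of 1.25 for N8-C2.

How does the charge on the migrating hydrogen compare between the two structures? The computed values are 0.12 e on H7 at the reactant end of the path and 0.13 e on H7 at the transition state.

Where between reactant and product does the transition state lie? On average the two forming and breaking bonds stand at 32% of their change in bond order, and the saddle point is early. Along the path the bonds change in one stage.

How high is the barrier, and where does the step end? Energies are given in enthalpy at ωB97M-V/def2-TZVP//B3LYP-D3(BJ)/def2-SVP in the gas phase and a barrier is counted from the minimum at the reactant end of the path, unless something else is named. The climb comes out as a 3.2 kcal/mol barrier at ωB97M-V/def2-TZVP//B3LYP-D3(BJ)/def2-SVP in the gas phase, in enthalpy, above the minimum at the reactant end of the path. The step closes with a -25.9 kcal/mol reaction energy at ωB97M-V/def2-TZVP//B3LYP-D3(BJ)/def2-SVP in the gas phase, in enthalpy, between the minima at the two ends of the path.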